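Which bonds does `C[C:5]#[N+:1][CH2-:8].CC(C)(C)[C:9]#[C:6]C>>CC(C)(C)[C:9]1=[C:6](C)[C:5](C)=[N:1][CH2:8]1` make and break, and what barrier does the step carry at each of two levels of calculation?

As drawn, from left to right, this step is a 1,3-dipolar cycloaddition of a nitrile ylide to an alkyne.

C5-C6 and C8-C9 are the two bonds to be made, and no bond is drawn as broken. In the ylide, C5 carries a methyl group and is triple-bonded to N1, which bears the formal positive charge; N1 is singly bonded to C8, a methylene carbon with the formal negative charge. The alkyne carries a methyl group on C6 and a tert-butyl group on C9, the two carbons being joined by the triple bond C6-C9. C5-C6 links the two methyl-bearing carbons, and C8-C9 links the methylene carbon to the tert-butyl-bearing carbon. The new bonds close a neutral five-membered ring of C5, C6, C9, C8 and N1, in which C6-C9 is drawn double, the carbon-nitrogen link at C5 is drawn double too, and C8 is a ring methylene.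

Gas phase, electronic energies, barriers from the complex of the two partners; the geometries come from B3LYP-D3(BJ)/def2-SVP. 17.6 kcal/mol at M06-2X/def2-TZVP, 17.1 kcal/mol at ωB97M-V/def2-TZVP: this step's barrier moves by -0.5 kcal/mol between the two. The 42 steps of its class computed alike show -0.2 kcal/mol in the median for that change, eight of ten between -0.5 kcal/mol and +0.3 kcal/mol: this step lies at the lower edge of that span. A small median move, -0.2 kcal/mol: the allowance is what to mind; for a next step computed alike expect the barrier at ωB97M-V/def2-TZVP within 0.5 kcal/mol of its barrier at M06-2X/def2-TZVP plus the class's median: eight of ten or more of the counted steps lay inside. If nothing is added, this step's barrier at M06-2X/def2-TZVP is 0.5 kcal/mol off the one at ωB97M-V/def2-TZVP; the sum with the median, 17.4 kcal/mol, is 0.3 kcal/mol off, within the allowance. The 42 steps counted include this step.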